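`N#CC/[CH:7]=[S+:2]/[O-:1].FC(F)(F)[C:9]#[CH:3]`

Two bonds have to be made, C7-C9 and O1-C3, and two of the bonds already present must give up order, in `N#CC/[CH:7]=[S+:2]/[O-:1].FC(F)(F)[C:9]#[CH:3]>>N#CC[C@@H:7]1[S:2][O:1][CH:3]=[C:9]1C(F)(F)F`. As drawn, from left to right, this step is a 1,3-dipolar cycloaddition of a sulfine (a thiocarbonyl oxide) to an alkyne.

I read it the way I read any scheme, starting with what sits on each reacting atom. The left-hand molecule, `N#CC/[CH:7]=[S+:2]/[O-:1]`, is the sulfine. Its carbon C7 carries one hydrogen and a cyanomethyl group, that is, a methylene carbon holding the cyano group. The methylene carbon sits right next to the reacting atom, and the cyano group stands one atom away from C7. C7 is doubly bonded to S2, which is drawn with a positive charge, and S2 is singly bonded to O1, which is drawn with a negative charge. So the three-atom unit runs C7, S2, O1, with S2 in the middle and C7 and O1 at its ends.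

The other molecule, `[CH:3]#[C:9]C(F)(F)F`, is the alkyne, with C9 and C3 joined by a triple bond. C3 is the terminal carbon and holds one hydrogen. C9 holds the trifluoromethyl group directly.

Now the pairing, as drawn. C7 joins C9, so the carbon with the cyanomethyl group meets the carbon with the trifluoromethyl group. O1 joins C3, the alkyne carbon with the hydrogen. S2 gets no new bond to the alkyne. In the same step, C7-S2 drops to a single bond and C9-C3 drops to a double bond. S2-O1 is drawn as a single bond on both sides of the arrow. No atom leaves: everything in the two molecules ends up in one product.

That product is `N#CC[C@@H:7]1[S:2][O:1][CH:3]=[C:9]1C(F)(F)F`, drawn with no formal charges. Its ring has five atoms, running C7, S2, O1, C3, C9 and back to C7. C3 keeps its hydrogen and C9 keeps the trifluoromethyl group, and these two carbons now share the ring double bond. C7 keeps its hydrogen and its cyanomethyl group, and it is drawn as a stereocentre, bonded to S2 and C9 in the ring. At the saddle point, the reacting atoms form a ring of five atoms.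

Energies are electronic, at B3LYP-D3(BJ)/def2-SVP in the gas phase, counted from the complex of the two partners; how far a bond has come means the share made of its change in Wiberg bond order between the path's two ends. 14.6 kcal/mol is the barrier, -67.5 kcal/mol the reaction energy. The saddle point has C7-C9 at 2.32 Å (bond order 0.29) and O1-C3 at 2.05 Å (bond order 0.34). On the mean the two forming bonds have come 29% of their way at the saddle point; the 405 steps of its class computed alike show a median of 30%, eight of ten between 28% and 31%: this step lies at the lower edge of that span, within a point of its end. Up to a reaction energy of -57.5 kcal/mol, their median, these steps make up the more downhill half, with saddle points at a median of 29%; the other half at 30%: within a point of each other: in this class the two halves do not part; this step is of the more downhill half. From class to class: of the 87 classes computed alike, the third whose median reaction energies are the most downhill (-107.9 kcal/mol to -31.5 kcal/mol) has its classes' saddle points at a median of 27%, the middle third 39%, the third at the uphill end (-9.5 kcal/mol to +39.7 kcal/mol) 51%; this step's class, at -57.5 kcal/mol, is of the first third; for related steps textbooks know this direction, the more downhill the earlier the saddle point, as the Hammond postulate. On a next step of this step's class allow for 2 points to either side of the class's median: eight of ten or more of its steps lie within that. Oxidised sulfur needs a larger basis than def2-SVP. On the same geometries the more reliable ωB97M-V/def2-TZVP gives this step a barrier of 22.1 kcal/mol and a reaction energy of -57.1 kcal/mol. At ωB97M-V/def2-TZVP the median reaction energy for this step's class would be about -50 kcal/mol in place of -57.5 kcal/mol.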